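Reading the groups off `C[CH:6]=[N+:4]=[N-:3].C/[CH:7]=[CH:2]\C=O>>C[C@H:6]1[N:4]=[N:3][C@H:2](C=O)[C@@H:7]1C`: C6 carries a methyl group and one hydrogen, and it is bonded to N4, with N3 at the end of that chain. C7 also carries a methyl group and one hydrogen, and its neighbour C2 carries an aldehyde group and one hydrogen. One molecule is diazoethane, with a positive formal charge on N4 and a negative one on N3. The other is a four-carbon aldehyde whose C7-C2 double bond is drawn with the methyl group and the aldehyde group on the same side. Two bonds form: C6-C7 joins the diazo carbon to the alkene carbon with the methyl group, and N3-C2 joins the end nitrogen to the alkene carbon with the aldehyde group. C6-N4 and C7-C2 each drop to a single bond. What is new in the product is a five-membered ring of C6, N4, N3, C2 and C7, where C6, C7 and C2 each bear two ring neighbours, one hydrogen and their original group.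

This reaction's class has a card (a summary in numbers, counted over reactions of one class), which rests on 39 reactions of our own computing; each is, as drawn, a 1,3-dipolar cycloaddition of a diazo compound to an alkene; without exception they pair a diazo compound with an (E)-1,2-disubstituted alkene, a (Z)-1,2-disubstituted or trisubstituted alkene, a cyclopropene, or a doubly activated cyclic alkene; their size: 9 to 12 non-hydrogen atoms in all. Measured from the separated molecules, every barrier here is an electronic energy at ωB97M-V/def2-TZVP//B3LYP-D3(BJ)/def2-SVP in the gas phase. With 10.6 kcal/mol as their median, eight of ten of the card's barriers fall between 6.7 kcal/mol and 15.2 kcal/mol. Estimating each member by the median of all the others gives a mean absolute error of 2.9 kcal/mol, and 38% of the members come out within two kcal/mol. The other members' median gives this reaction 10.9 kcal/mol. This reaction's calculated barrier is 8.1 kcal/mol. Against the card's middle eight tenths this barrier lies inside the span. The estimate missed by 2.8 kcal/mol, too high; that is about as large as the card's mean error of 2.9 kcal/mol. At the saddle point, in eight of ten of the card's reactions C6-C7 measures between 2.13 Å and 2.32 Å; the card's estimate is 2.23 Å, the calculated length 2.13 Å; in eight of ten of the card's reactions N3-C2 measures between 2.16 Å and 2.43 Å; the card's estimate is 2.30 Å, the calculated length 2.49 Å.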